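I start with what is drawn. The reactant is `C=C(N)NC(=C)C(C)=O`, with labels `C=C(N)N[C:2](=C)[C:5](=O)[CH3:6]`. C5 is the carbonyl carbon. On one side it carries the methyl carbon C6, and H6 is one of the hydrogens there. On the other side it is joined to C2. C2 bears a terminal methylene through a double bond and a nitrogen. That nitrogen leads on to a second alkene carbon, which carries an amino group.

Now the products. I see `[CH2:6]=[C:5]=O` and `C=[CH:2]NC(=C)N`. The carbonyl carbon leaves with C6 and the oxygen. C2 keeps its nitrogen and its methylene and takes up H6. I commit to the list. C2-H6 forms. C6-H6 breaks. C5-C2 breaks. C6-C5 rises to a double bond. The reacting atoms C6, H6, C2 and C5 make a ring of four atoms at the transition state.

What would one expect from this alone? The forecaster reasoned that a hydrogen shift across four centres joined to a carbon-carbon cleavage should be costly, since the orbitals could not align well. It thought that the nitrogen on C2 and the carbonyl on C5 would help somewhat, and that nothing would ease the four-membered arrangement. The barrier was therefore expected to lie above ordinary pericyclic values. The forecaster pictured staggered motions, expecting C6-H6 to stretch first with C2-H6 forming slightly behind it. The forecaster reasoned that the hydrogen would be roughly midway at the saddle, with the carbon-carbon bond only partly broken, so the transition state should be central. It expected a single pass with no intermediate.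

Now I walk the path. I need conventions before any number. For the energies, what follows is electronic energy at B3LYP-D3(BJ)/def2-SVP in the gas phase wherever nothing else is named, with each barrier counted from the minimum at the reactant end of the path. For the bonds, bond orders are Wiberg bond orders in the IAO basis and charges are IAO charges.

I look at the hydrogen on the way up, between its two carbons. In the calculation, 23% into the stretch of the path in which the bonds change, the electronic energy at B3LYP-D3(BJ)/def2-SVP in the gas phase stands at 70.2 kcal/mol above the minimum at the reactant end of the path; C2-H6 is 1.67 Å long (bond order 0.12), C6-H6 is 1.45 Å long (0.58), C5-C2 is 1.68 Å long (0.78).

Where is the top? I find that the transition state lies at 35% of the stretch of the path in which the bonds change. The climb comes out as a barrier of 83.8 kcal/mol in electronic energy above the minimum at the reactant end of the path at B3LYP-D3(BJ)/def2-SVP in the gas phase. Beside it, the second level has a barrier of 86.9 kcal/mol in electronic energy above the minimum at the reactant end of the path at ωB97M-V/def2-TZVP//B3LYP-D3(BJ)/def2-SVP in the gas phase. On the height, the blind forecast of 65.0 kcal/mol for the barrier in electronic energy above the minimum at the reactant end of the path at B3LYP-D3(BJ)/def2-SVP in the gas phase lies 18.8 kcal/mol under the calculated value.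

How do the bonds stand against each other at the top? I take the hydrogen's old bond as the reference. The bond orders say that at the transition state, C2-H6 is less advanced than C6-H6. Also, C6-H6 is further along than C5-C2 at the transition state. The blind forecast that the transition state would be central holds: judged by how far the bond changes have come, the transition state is central.

Next I look past the top, at the link from C2 to the carbonyl carbon. The computed structure is this: 50% into the stretch of the path in which the bonds change, the electronic energy at B3LYP-D3(BJ)/def2-SVP in the gas phase stands at 78.4 kcal/mol above the minimum at the reactant end of the path; C2-H6 is 1.16 Å long (bond order 0.65), C6-H6 is 1.92 Å long (0.07), C5-C2 is 1.84 Å long (0.43).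

What about the sequence along the whole stretch? I place the markers one by one. For the old bond to hydrogen, C6-H6 reaches half of its change at 27% of the stretch of the path in which the bonds change. For the new one, C2-H6 reaches half of its change at 37% of that stretch. For the carbon-carbon link, C5-C2 reaches half of its change at 46% of that stretch. Concerning the sequence of the two bonds to hydrogen, the blind forecast that C6-H6 would change before C2-H6 along the path has the numbers leaning in its favour: they put C6-H6 ahead, though not by enough on every measure for a firm call.

One question is left, the form of the path. As to that, the forecast that the path would run in one stage holds: the path has a single stage.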